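`Cl[C:9]1=[CH:8][CH:7]=[CH:1]C1.O=C1C=CC(=O)[CH:4]=[C:6]1F`

Let us draw the ring in which the bonds change: C9, C8, C7, C1 from one molecule and C6, C4 from the other, six atoms at the saddle point. The four carbons belong to the diene `Cl[C:9]1=[CH:8][CH:7]=[CH:1]C1`, where C9 carries the chlorine and a methylene group ties C9 to C1. The two carbons belong to `O=C1C=CC(=O)[CH:4]=[C:6]1F`, where C6 carries the fluorine and each of the two sits next to a carbonyl group.

We read the changes off the drawing. C9-C4 forms and C1-C6 forms. C9-C8 drops to a single bond, C7-C1 drops to a single bond, and C4-C6 drops to a single bond. C8-C7 rises to a double bond. What comes out is the tricyclic adduct `O=C1C=CC(=O)[C@H:4]2[C@@:9]3(Cl)C[C@H:1]([CH:7]=[CH:8]3)[C@@:6]12F`, with the methylene group as the bridge, chlorine on the bridgehead C9 and fluorine on the ring-fusion carbon C6. The saddle point that was located is the exo one.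

Now we want an energy, and we settle the convention before any number goes on the board: unless something else is named, an energy here is an electronic energy at B3LYP-D3(BJ)/def2-SVP in the gas phase, and a barrier is counted from the separated molecules. The saddle point and the minima on both sides were optimised at B3LYP-D3(BJ)/def2-SVP; every other level is a single point on those geometries.

What is open, then? How high is the barrier at the level of the geometries? What does each of the other four levels give for it? And how many kilocalories lie between one level's number and another's?

We begin at home, where the climb comes out as an 8.3 kcal/mol barrier in electronic energy above the separated molecules at B3LYP-D3(BJ)/def2-SVP in the gas phase. On the same geometries, changing the basis set, we obtain a 13.2 kcal/mol barrier in electronic energy above the separated molecules at B3LYP-D3(BJ)/def2-TZVP//B3LYP-D3(BJ)/def2-SVP in the gas phase. Next in the row we find a 9.8 kcal/mol barrier in electronic energy above the separated molecules at PBE0-D3(BJ)/def2-TZVP//B3LYP-D3(BJ)/def2-SVP in the gas phase. Then come the two remaining levels, and the calculation gives a 12.7 kcal/mol barrier in electronic energy above the separated molecules at ωB97X-D/def2-SVP//B3LYP-D3(BJ)/def2-SVP in the gas phase. For the other of the pair we write down a 14.5 kcal/mol barrier in electronic energy above the separated molecules at ωB97X-D/6-311+G(d,p)//B3LYP-D3(BJ)/def2-SVP in the gas phase.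

The reaction energies get a line of their own on the board. At the level of the geometries we have a reaction energy of -21.9 kcal/mol in electronic energy between the separate, relaxed molecules of the two sides at B3LYP-D3(BJ)/def2-SVP in the gas phase. Beside it we put a reaction energy of -14.5 kcal/mol in electronic energy between the separate, relaxed molecules of the two sides at B3LYP-D3(BJ)/def2-TZVP//B3LYP-D3(BJ)/def2-SVP in the gas phase. Then follows a reaction energy of -24.6 kcal/mol in electronic energy between the separate, relaxed molecules of the two sides at PBE0-D3(BJ)/def2-TZVP//B3LYP-D3(BJ)/def2-SVP in the gas phase. The fourth entry is a reaction energy of -28.7 kcal/mol in electronic energy between the separate, relaxed molecules of the two sides at ωB97X-D/def2-SVP//B3LYP-D3(BJ)/def2-SVP in the gas phase, and the fifth is a reaction energy of -25.8 kcal/mol in electronic energy between the separate, relaxed molecules of the two sides at ωB97X-D/6-311+G(d,p)//B3LYP-D3(BJ)/def2-SVP in the gas phase.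

Now the shifts of the barrier, in the same order. Set against B3LYP-D3(BJ)/def2-SVP, B3LYP-D3(BJ)/def2-TZVP//B3LYP-D3(BJ)/def2-SVP raises the barrier, counted from the separated molecules, by 4.9 kcal/mol, both in electronic energy in the gas phase. Set against B3LYP-D3(BJ)/def2-SVP, PBE0-D3(BJ)/def2-TZVP//B3LYP-D3(BJ)/def2-SVP raises the barrier, counted from the separated molecules, by 1.5 kcal/mol, both in electronic energy in the gas phase. Set against B3LYP-D3(BJ)/def2-SVP, ωB97X-D/def2-SVP//B3LYP-D3(BJ)/def2-SVP raises the barrier, counted from the separated molecules, by 4.4 kcal/mol, both in electronic energy in the gas phase. Set against B3LYP-D3(BJ)/def2-SVP, ωB97X-D/6-311+G(d,p)//B3LYP-D3(BJ)/def2-SVP raises the barrier, counted from the separated molecules, by 6.2 kcal/mol, both in electronic energy in the gas phase.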